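Before any number is trusted, what do the drawn structures say? The reactant `CC(=O)N[C@H:9]1C[CH:1]=[CH:8][CH:3]=[CH:2]1` is a six-membered ring. C9 carries the acetamide nitrogen and the hydrogen H9. On one side C9 is joined to C2, where the chain C2, C3, C8, C1 with its two double bonds starts; on the other side a methylene group links C9 to C1. In the product `CC(=O)N[C:9]1=[CH:2][CH:3]=[CH:8][CH2:1]C1` the hydrogen sits on C1, and the amide nitrogen now stands on a doubly bonded carbon.

Which bonds have to change for that? H9-C9 breaks and H9-C1 forms. C9-C2 rises to a double bond and C2-C3 drops to a single bond. C3-C8 rises to a double bond and C8-C1 drops to a single bond. The hydrogen passes from one end of the five-carbon chain to the other, and the double bonds move by one position.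

How high is the barrier of this step, and how firmly does the number stand once the level is changed? A convention is needed before anything can be quoted: the level is B3LYP-D3(BJ)/def2-SVP in the gas phase and the energies are given in electronic energy, unless something else is named; a barrier is counted from the reactant at its lowest located minimum. The saddle point and the minima on both sides were optimised there; each other level is a single point on those geometries.

What does each change of level do to the barrier? Taking the same basis set to begin with, set against B3LYP-D3(BJ)/def2-SVP, B3LYP/def2-SVP//B3LYP-D3(BJ)/def2-SVP moves the barrier, counted from the reactant at its lowest located minimum, by 0.8 kcal/mol, which counts as about the same, both in electronic energy in the gas phase. With another functional and another basis set, set against B3LYP-D3(BJ)/def2-SVP, ωB97M-V/def2-TZVP//B3LYP-D3(BJ)/def2-SVP raises the barrier, counted from the reactant at its lowest located minimum, by 2.7 kcal/mol, both in electronic energy in the gas phase. For the remaining level, set against B3LYP-D3(BJ)/def2-SVP, ωB97X-D/def2-TZVP//B3LYP-D3(BJ)/def2-SVP raises the barrier, counted from the reactant at its lowest located minimum, by 3.4 kcal/mol, both in electronic energy in the gas phase.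

Which barriers stand behind these shifts? The geometry's own level yields a 41.1 kcal/mol barrier in electronic energy above the reactant at its lowest located minimum at B3LYP-D3(BJ)/def2-SVP in the gas phase. Next comes a 41.9 kcal/mol barrier in electronic energy above the reactant at its lowest located minimum at B3LYP/def2-SVP//B3LYP-D3(BJ)/def2-SVP in the gas phase. The third entry is a 43.8 kcal/mol barrier in electronic energy above the reactant at its lowest located minimum at ωB97M-V/def2-TZVP//B3LYP-D3(BJ)/def2-SVP in the gas phase. The fourth is a 44.5 kcal/mol barrier in electronic energy above the reactant at its lowest located minimum at ωB97X-D/def2-TZVP//B3LYP-D3(BJ)/def2-SVP in the gas phase.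

And where does the product lie against the reactant? The optimisation level has a reaction energy in electronic energy between the separate, relaxed molecules of the two sides at B3LYP-D3(BJ)/def2-SVP in the gas phase that comes to -4.2 kcal/mol. The second level brings a reaction energy in electronic energy between the separate, relaxed molecules of the two sides at B3LYP/def2-SVP//B3LYP-D3(BJ)/def2-SVP in the gas phase that comes to -4.6 kcal/mol. The calculation finds, for the third, a reaction energy in electronic energy between the separate, relaxed molecules of the two sides at ωB97M-V/def2-TZVP//B3LYP-D3(BJ)/def2-SVP in the gas phase that comes to -2.2 kcal/mol. The series closes with a reaction energy in electronic energy between the separate, relaxed molecules of the two sides at ωB97X-D/def2-TZVP//B3LYP-D3(BJ)/def2-SVP in the gas phase that comes to -2.6 kcal/mol.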